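What is actually drawn? The step reads `[CH:2]#[N+:1][CH2-:4].C[C:3](C)=[CH:9]C(F)F>>C[C:3]1(C)[CH:2]=[N:1][CH2:4][C@@H:9]1C(F)F`. On the left, C2 is the terminal carbon of the ylide: it carries one hydrogen and is triply bonded to N1, which bears the formal positive charge. C4 is a methylene end on N1 and bears the formal negative charge. In the alkene, C3 carries two methyl groups, and C9 carries one hydrogen and the difluoromethyl group. C2-C3 and C4-C9 are the two new bonds. The product holds a five-membered ring.

The step drawn here, read from left to right, is a 1,3-dipolar cycloaddition of a nitrile ylide to an alkene.

Before any barrier is quoted, what has to be known? Which kind of energy is meant? Above which zero is the saddle point placed: the separated molecules, or the complex that they form?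

Energies are given in electronic energy at ωB97M-V/def2-TZVP//B3LYP-D3(BJ)/def2-SVP in the gas phase and a barrier is counted from the separated molecules, unless something else is named. On that footing the step has a barrier that comes to 7.4 kcal/mol above the separated molecules, in electronic energy at ωB97M-V/def2-TZVP//B3LYP-D3(BJ)/def2-SVP in the gas phase.

What does a bare electronic energy leave out? Zero-point energy is the vibrational energy that a molecule retains in its lowest vibrational state. With that term included, the calculation finds a barrier that comes to 8.9 kcal/mol above the separated molecules, in electronic energy with zero-point energy at ωB97M-V/def2-TZVP//B3LYP-D3(BJ)/def2-SVP in the gas phase. Enthalpy is the next kind to check, and here the step has a barrier that comes to 8.1 kcal/mol above the separated molecules, in enthalpy at ωB97M-V/def2-TZVP//B3LYP-D3(BJ)/def2-SVP in the gas phase. What happens on the move to free energy? The saddle point then stands at a barrier that comes to 21.5 kcal/mol above the separated molecules, in free energy (harmonic, 1 atm) at ωB97M-V/def2-TZVP//B3LYP-D3(BJ)/def2-SVP in the gas phase. Does the treatment of the low modes touch that number? The alternative treatment brings a barrier that comes to 21.5 kcal/mol above the separated molecules, in free energy (low modes after Grimme, 1 atm) at ωB97M-V/def2-TZVP//B3LYP-D3(BJ)/def2-SVP in the gas phase. And the standard state? The harmonic count on the other standard state gives a barrier that comes to 19.6 kcal/mol above the separated molecules, in free energy (harmonic, 1 M) at ωB97M-V/def2-TZVP//B3LYP-D3(BJ)/def2-SVP in the gas phase. With the low-mode treatment on that same standard state, the step has a barrier that comes to 19.6 kcal/mol above the separated molecules, in free energy (low modes after Grimme, 1 M) at ωB97M-V/def2-TZVP//B3LYP-D3(BJ)/def2-SVP in the gas phase.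

All of this counts from the separated molecules. The reactant end of the path is a minimum of its own, the complex of the two partners. How far apart do the two zeros lie? Counted from the complex of the two partners the barrier in electronic energy at B3LYP-D3(BJ)/def2-SVP in the gas phase is 7.0 kcal/mol higher than counted from the separated molecules. One caution: in a basis of this size each partner borrows the other's basis functions once the two are close, which lowers the complex and the transition state by a few kcal/mol against the separated molecules (basis-set superposition). Now the complex becomes the zero, and the sceptic asks the same questions again.

On this zero the step has a barrier that comes to 12.6 kcal/mol above the complex of the two partners, in electronic energy at ωB97M-V/def2-TZVP//B3LYP-D3(BJ)/def2-SVP in the gas phase. Its harmonic counterpart is a barrier that comes to 16.0 kcal/mol above the complex of the two partners, in free energy (harmonic, 1 M) at ωB97M-V/def2-TZVP//B3LYP-D3(BJ)/def2-SVP in the gas phase. The low-mode treatment brings a barrier that comes to 14.7 kcal/mol above the complex of the two partners, in free energy (low modes after Grimme, 1 M) at ωB97M-V/def2-TZVP//B3LYP-D3(BJ)/def2-SVP in the gas phase.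

Where does the step lead? The path has a reaction energy of -63.5 kcal/mol between the minima at the two ends of the path, in electronic energy at B3LYP-D3(BJ)/def2-SVP in the gas phase. The step has a reaction energy of -71.0 kcal/mol between the minima at the two ends of the path, in electronic energy at ωB97M-V/def2-TZVP//B3LYP-D3(BJ)/def2-SVP in the gas phase.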